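`C[Si](C)(C)[N:3]=[N+:5]=[N-:9].C/[CH:2]=[CH:7]\C=O`

One group separates the two reactions: the group on N3, trimethylsilyl in one member and 3-(trifluoromethyl)phenyl in the other. The trimethylsilyl member is drawn as `C[Si](C)(C)[N:3]=[N+:5]=[N-:9].C/[CH:2]=[CH:7]\C=O>>C[Si](C)(C)[N:3]1[N:5]=[N:9][C@@H:7](C=O)[C@H:2]1C`, and the 3-(trifluoromethyl)phenyl member as `FC(F)(F)c1cccc([N:3]=[N+:5]=[N-:9])c1.C/[CH:2]=[CH:7]\C=O>>C[C@H:2]1[N:3](c2cccc(C(F)(F)F)c2)[N:5]=[N:9][C@H:7]1C=O`. In the first, N3 carries a silicon atom with three methyl groups. In the second, it carries a benzene ring whose third position bears the trifluoromethyl group.

The partner in both is `C/[CH:2]=[CH:7]\C=O`, with a methyl group on C2 and an aldehyde group on C7. Two bonds form, N3-C2 and N9-C7, and C2-C7 and N3-N5 each drop to a single bond. The changed group is bonded directly to N3, an atom that gains a bond in the step. What happens to the barrier? Does the change reach N9-C7 as well as N3-C2? Where does the step end?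

The barrier comes before the rest, and unless the sentence names something else, read every energy as electronic energy at ωB97M-V/def2-TZVP on geometries from B3LYP-D3(BJ)/def2-SVP in the gas phase and every barrier as measured from the separated molecules. Between the two structures, the calculation finds that from the trimethylsilyl member to the 3-(trifluoromethyl)phenyl member the barrier in electronic energy above the separated molecules at ωB97M-V/def2-TZVP//B3LYP-D3(BJ)/def2-SVP in the gas phase goes down by 2.5 kcal/mol, from 18.9 kcal/mol to 16.4 kcal/mol.

What do the two saddle points look like? For these, bond orders are Wiberg bond orders in the IAO basis and charges are IAO charges, at B3LYP-D3(BJ)/def2-SVP. The changed group stands on N3. The bond to look at next is N3-C2, and N3-C2 at the transition state of the trimethylsilyl member, 1.98 Å, is shorter than that bond at the transition state of the 3-(trifluoromethyl)phenyl member, 2.08 Å. Then comes the other new bond, N9-C7, along with the two carbons of the partner: the two members are about the same in the N9-C7 distance, the charge on C2 and the charge on C7, all at the transition state.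

How do the two new bonds compare within each member? In the optimised structures, N9-C7 at the transition state of the trimethylsilyl member, 2.21 Å, is longer than N3-C2, 1.98 Å. The second structure has its own pair of distances: N9-C7 at the transition state of the 3-(trifluoromethyl)phenyl member, 2.18 Å, is longer than N3-C2, 2.08 Å. As for progress along these two bonds, at the transition state of the 3-(trifluoromethyl)phenyl member, N3-C2 and N9-C7 are about equally far along.

What charge sits on the two nitrogen atoms that take up the new bonds? At N3, the atom that carries the changed group, the charge on N3 at the transition state of the 3-(trifluoromethyl)phenyl member, -0.17 e, is more positive than that at the transition state of the trimethylsilyl member, -0.41 e. At N9, the other end of the nitrogen chain, the charge on N9 at the transition state of the trimethylsilyl member, -0.17 e, is more negative than that at the transition state of the 3-(trifluoromethyl)phenyl member, -0.13 e.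

Where does each saddle point stand on its path? For the silicon compound, the transition state of the trimethylsilyl member is central. For the benzene-ring compound, the transition state of the 3-(trifluoromethyl)phenyl member is early.

Where does the step end? The products are `C[C@@H]1[C@H](C=O)N=NN1[Si](C)(C)C` and `C[C@@H]1[C@H](C=O)N=NN1c1cccc(C(F)(F)F)c1`, each with a ring of five atoms. At the end of the step, the reaction energy in electronic energy between the separate, relaxed molecules of the two sides at ωB97M-V/def2-TZVP//B3LYP-D3(BJ)/def2-SVP in the gas phase for the 3-(trifluoromethyl)phenyl member, -28.4 kcal/mol, is lower than that for the trimethylsilyl member, -21.6 kcal/mol.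

The same pair of saddle points can also be read by the method that produced the geometries, and there the barrier in electronic energy above the separated molecules at B3LYP-D3(BJ)/def2-SVP in the gas phase for the trimethylsilyl member, 13.8 kcal/mol, is higher than that for the 3-(trifluoromethyl)phenyl member, 10.9 kcal/mol.

And how does the N3-C2 distance at the transition state go with the barrier?

In this pair the lower barrier in electronic energy above the separated molecules at ωB97M-V/def2-TZVP//B3LYP-D3(BJ)/def2-SVP in the gas phase goes with the longer N3-C2 distance at the transition state.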